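`CC[N+:1](=[CH2:9])[O-:6].FC(F)(F)OC[C:3]#[CH:8]>>CC[N:1]1[CH2:9][CH:8]=[C:3](COC(F)(F)F)[O:6]1`

`CC[N+:1](=[CH2:9])[O-:6].COCC[C:3]#[CH:8]>>CC[N:1]1[CH2:9][CH:8]=[C:3](CCOC)[O:6]1`

As drawn, from left to right, either reaction is a 1,3-dipolar cycloaddition of a nitrone to an alkyne.

One group separates the two structures: the methylene carbon bonded to C3 carries a trifluoromethoxy group in the trifluoromethoxy member and a methoxymethyl group in the methoxymethyl member. That methylene carbon stands next to C3, an atom that gains a bond, and the changed group stands on the methylene carbon, one atom beyond C3, in the side chain of the alkyne. Everything else is common to both reactions. The other reactant is the same nitrone in each: C9, a methylene end, is double-bonded to N1, N1 bears an ethyl group and a positive formal charge, and O6 bears a negative formal charge. The alkyne is terminal, with a hydrogen on C8 and the side chain on C3. Two bonds form, C9-C8 and O6-C3. The C9-N1 double bond drops to a single bond, and the C8-C3 triple bond becomes a double bond; no pair of atoms is parted. Each product is a neutral five-membered ring of N1, C9, C8, C3 and O6, with a double bond between C8 and C3, the ethyl group on N1 and the side chain on C3.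

Every barrier below is an electronic energy at B3LYP-D3(BJ)/def2-SVP; no lower barrier is named where the two lie within 1.0 kcal/mol; no structure is optimised anew in the solvent model: the geometries are the gas-phase ones; either member's barrier starts from the separated molecules.

The trifluoromethoxy member's barrier stands at 4.3 kcal/mol and the methoxymethyl member's at 8.9 kcal/mol in the gas phase: the two lie 4.6 kcal/mol apart, and the trifluoromethoxy member has the lower barrier.

In a conductor-like polarizable continuum model of acetonitrile the barrier is 8.0 kcal/mol for the trifluoromethoxy member and 12.4 kcal/mol for the methoxymethyl member, a gap of 4.4 kcal/mol with the trifluoromethoxy member as the lower.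

From the gas phase to the conductor-like model of acetonitrile the trifluoromethoxy member's barrier moves by +3.7 kcal/mol and the methoxymethyl member's by +3.5 kcal/mol; the methoxymethyl member's barrier less the trifluoromethoxy member's makes a gap of +4.6 kcal/mol before the change and of +4.4 kcal/mol after, a move of 0.2 kcal/mol.

With 266 pairs of 274 reactions of this class counted, a gap moves by 0.4 kcal/mol in the median where a barrier moves by 4.0 kcal/mol (sizes alone), and by 0.8 kcal/mol or less in eight pairs of ten; counted over the 183 pairs whose gap is called in the gas phase: the same order in the conductor-like model of acetonitrile in 162, the other order in 1, too close to call in 20; this pair is one of those counted.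

As for a further pair of this class, carry the gap over from the gas phase to the conductor-like model of acetonitrile unchanged and allow 0.8 kcal/mol, which covers eight cases of ten; a single barrier is another matter: its median move, 4.0 kcal/mol, is at least twice the gap's, 0.4 kcal/mol; these numbers leave aside how near the continuum model comes to the truth.

For this pair the gap's move is 0.2 kcal/mol: within the 0.8 kcal/mol of eight in ten; the trifluoromethoxy member has the lower barrier in the gas phase and in the conductor-like model of acetonitrile alike: the order holds.

How often such an estimate holds was counted on some computed cases of the class; for further cases it may hold less often.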